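`Cl[c:6]1o[cH:7][cH:1][cH:3]1.O=C/[CH:4]=[CH:2]/c1ccco1>>O=C[C@H:4]1[C@:6]2(Cl)O[C@@H:7]([CH:1]=[CH:3]2)[C@@H:2]1c1ccco1`

`Cl[c:6]1o[cH:7][cH:1][cH:3]1.CC/[CH:2]=[CH:4]/C=O>>CC[C@@H:2]1[C@@H:7]2O[C@@:6](Cl)([CH:3]=[CH:1]2)[C@H:4]1C=O`

As drawn, from left to right, either reaction is a Diels-Alder reaction.

Both reactions use the same diene, a furan ring with chlorine on C6. In this ring, C6 and C7 flank the ring oxygen, C6-C3 and C1-C7 are drawn as double bonds, and C3-C1 is drawn as a single bond. Both dienophiles are aldehydes with the formyl group on C4 and a carbon-carbon double bond between C4 and C2. In the 2-furyl member, C2 carries a furan ring, attached through the ring carbon next to that ring's oxygen. In the ethyl member, C2 carries an ethyl group. This group on C2 is the one change between the members, and it sits directly on a reacting atom, one that gains a bond. Two bonds form in each reaction: C6-C4 and C7-C2. No bond breaks. C6-C3, C1-C7 and C4-C2 each drop to a single bond, and C3-C1 rises to a double bond. Each product is a bicycle: C6, C4, C2, C7, C1 and C3 make up a six-membered carbon ring, and the oxygen of the diene bridges C6 and C7. In that product, C6 bears the chlorine and the bridging oxygen, and the formyl group remains on C4.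

The kind of energy and the medium stay the same throughout: electronic energy, in the gas phase; gaps of 1.0 kcal/mol or less are left uncalled; for either member a barrier is the height above the separated molecules; one set of geometries, from B3LYP-D3(BJ)/def2-SVP, serves both levels.

The 2-furyl member's barrier stands at 18.1 kcal/mol and the ethyl member's at 14.4 kcal/mol at B3LYP-D3(BJ)/def2-SVP; between the two lies a gap of 3.7 kcal/mol, the ethyl member being the lower.

For the 2-furyl member the barrier at B3LYP-D3(BJ)/def2-TZVP is 22.9 kcal/mol, for the ethyl member it is 18.8 kcal/mol; the gap is 4.1 kcal/mol, and the lower barrier is the ethyl member's.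

The change from B3LYP-D3(BJ)/def2-SVP to B3LYP-D3(BJ)/def2-TZVP moves the 2-furyl member's barrier by +4.8 kcal/mol and the ethyl member's by +4.4 kcal/mol; the gap, the ethyl member's barrier less the 2-furyl member's, goes from -3.7 kcal/mol to -4.1 kcal/mol: a move of 0.4 kcal/mol.

Among 3,505 counted pairs that 3,749 reactions of the class form, the median size of a barrier's move is 4.1 kcal/mol, that of a gap's move 0.3 kcal/mol; 0.7 kcal/mol or less is the move of eight gaps in ten; 2,051 of the pairs have a gap that is called at B3LYP-D3(BJ)/def2-SVP: at B3LYP-D3(BJ)/def2-TZVP the order is kept in 1,809 of these, turned round in 2 and too close to call in 240; this pair is among those counted.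

Turning to a further pair of the class, the gap at B3LYP-D3(BJ)/def2-SVP stands for the gap at B3LYP-D3(BJ)/def2-TZVP, give or take 0.7 kcal/mol in eight cases of ten; a barrier by itself moves by 4.1 kcal/mol in the median, at least twice as far as a gap (0.3 kcal/mol); these numbers are on the change of level alone, not on how true either level is.

This pair's gap moves by 0.4 kcal/mol, within the allowance of 0.7 kcal/mol; the ethyl member has the lower barrier at B3LYP-D3(BJ)/def2-SVP and at B3LYP-D3(BJ)/def2-TZVP alike: the order holds.

How often such an estimate holds was counted on some computed cases of the class; for further cases it may hold less often.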